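A: The forecaster saw the structures and thought straight away of the sulfur anion and the carbon that carries chlorine.

B: Which reaction is that?

A: This one: `c1ccc(C)c(c1)N(C(c1ccccc1)=C)C(=O)[CH2:9][Cl:6].OCC[S-:3]>>c1(C)c(N(C(=O)[CH2:9][S:3]CCO)C(c2ccccc2)=C)cccc1.[Cl-:6]`. In kind, the step is a displacement of chloride from a chloroacetamide by a thiolate.

B: How did the forecaster picture it?

A: It pictured S3 attacking the back of C9 with chloride leaving in one concerted step.

B: And the barrier?

A: It reasoned that the barrier would count from the anion bound to the neutral amide, and that part of that binding would be given up at the transition state.

B: What would help the step along?

A: The forecaster expected the neighbouring carbonyl to help, and it thought an amide a weaker helper than a ketone. The thiolate should be a strong nucleophile, and the forecaster thought the hydroxyl group would temper it slightly. From these points it guessed one figure for the barrier.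

B: And the two changing bonds?

A: The forecaster reasoned that the new carbon-sulfur bond and the good leaving group should make the step release energy, so the transition state should be somewhat early. It expected C9-Cl6 to be stretched and C9-S3 to remain long, well above its value in the product.

B: What stands behind the numbers?

A: Energies and geometries are those of OrbMol v2, which is a neural network potential. Throughout, the zero is the two partners' complex, in gas-phase electronic energy, if nothing else is said.

B: How high is it?

A: This step has a barrier of 8.9 kcal/mol. The blind guess of 9.0 kcal/mol for the barrier came out 0.1 kcal/mol too high. The barrier comes from one initial conformer.

B: What does the bonding look like at the saddle point?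

A: The charges and the Wiberg bond orders are from GFN2-xTB. Those give a bond order of 0.37 for C9-S3 in the transition state and a bond order of 0.50 for C9-Cl6.

B: Where has the charge gone?

A: The hydroxyethanethiolate has given up charge at the saddle point, and the substrate has taken up charge at the saddle point.

B: Now the lengths, chlorine first.

A: The computation returns C9-Cl6 at 1.81 Å in the path's first minimum and C9-Cl6 at 2.19 Å in the transition structure. The forecast of 2.23 Å for C9-Cl6 was 0.04 Å too long.

B: And the bond to sulfur?

A: The new bond shows C9-S3 at 1.82 Å at the path's product end and C9-S3 at 2.47 Å in the transition state. The forecast of 2.56 Å for C9-S3 was 0.09 Å too long. The potential was built to copy ωB97M-V with def2-TZVPD.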